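In `CC[S-:1].CO[CH2:2][Br:6]>>CC[S:1][CH2:2]OC.[Br-:6]` the reacting sulfur S1 carries the formal negative charge and is bonded to an ethyl group. The carbon C2 is a methylene carbon that bears two hydrogens, the bromine Br6 and the oxygen of a methoxy group. The S1-C2 bond forms and the C2-Br6 bond breaks, and Br6 takes over the negative charge.

From these structures the forecaster reasoned that a primary carbon should leave the side opposite the bromine open to the sulfur. It reasoned that a lone pair of the neighbouring oxygen could feed into C2 as the bromine departs, and that this should stabilise a partial positive charge there. A good leaving group and a polarizable sulfur anion were expected to keep the climb small. The forecaster argued that a polar continuum would stabilise the localised charges of the separate ions somewhat more than the diffuse charge at the saddle point, so that some barrier should remain. For the reaction energy, the forecaster assumed that a stronger bond to sulfur would replace a weaker bond to bromine, and that the bromide would be the better solvated anion.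

Any number for this climb needs a convention: barriers are counted from the separated molecules; the geometries were optimised in that medium too; unless something else is named they are given in electronic energy, in a conductor-like polarizable continuum model of acetonitrile, at ωB97M-V/def2-TZVP//B3LYP-D3(BJ)/ma-def2-SVP (with p functions on hydrogen). On that convention the saddle point has a barrier in electronic energy above the separated molecules at ωB97M-V/def2-TZVP//B3LYP-D3(BJ)/ma-def2-SVP (with p functions on hydrogen) in a conductor-like polarizable continuum model of acetonitrile that comes to 0.5 kcal/mol. The blind forecast of 8.0 kcal/mol for the barrier in electronic energy above the separated molecules at ωB97M-V/def2-TZVP//B3LYP-D3(BJ)/ma-def2-SVP (with p functions on hydrogen) in a conductor-like polarizable continuum model of acetonitrile lies 7.5 kcal/mol over the calculated value.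

The kind of energy is varied next, beginning with the vibrational terms. With zero-point energy included, going from electronic energy to electronic energy with zero-point energy at B3LYP-D3(BJ)/ma-def2-SVP (with p functions on hydrogen) in a conductor-like polarizable continuum model of acetonitrile moves the barrier, counted from the separated molecules, by 0.1 kcal/mol, which counts as about the same. For the thermal terms, going from electronic energy to enthalpy at B3LYP-D3(BJ)/ma-def2-SVP (with p functions on hydrogen) in a conductor-like polarizable continuum model of acetonitrile moves the barrier, counted from the separated molecules, by 0.5 kcal/mol, which counts as about the same. The free energy is a different matter: the same saddle point then shows a barrier in free energy (harmonic, 1 atm) above the separated molecules at ωB97M-V/def2-TZVP//B3LYP-D3(BJ)/ma-def2-SVP (with p functions on hydrogen) in a conductor-like polarizable continuum model of acetonitrile that comes to 10.3 kcal/mol. In the treatment of low modes after Grimme, the entropy of each vibration lies between that of a harmonic oscillator and that of a free rotor, the closer to the rotor the softer the vibration, while zero-point energy and enthalpy stay harmonic. Treated in this way, the step has a barrier in free energy (low modes after Grimme, 1 atm) above the separated molecules at ωB97M-V/def2-TZVP//B3LYP-D3(BJ)/ma-def2-SVP (with p functions on hydrogen) in a conductor-like polarizable continuum model of acetonitrile that comes to 11.7 kcal/mol. Changing the standard state as well leads to a barrier in free energy (low modes after Grimme, 1 M) above the separated molecules at ωB97M-V/def2-TZVP//B3LYP-D3(BJ)/ma-def2-SVP (with p functions on hydrogen) in a conductor-like polarizable continuum model of acetonitrile that comes to 9.8 kcal/mol.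

The level of theory is the other variable available for this case: with the saddle point and the minima on both sides kept as optimised at B3LYP-D3(BJ)/ma-def2-SVP (with p functions on hydrogen), the barrier in electronic energy above the separated molecules in a conductor-like polarizable continuum model of acetonitrile comes to -1.3 kcal/mol at B3LYP-D3(BJ)/ma-def2-SVP (with p functions on hydrogen), -2.3 kcal/mol at B3LYP-D3(BJ)/def2-TZVP, 0.0 kcal/mol at M06-2X/def2-TZVP, 1.4 kcal/mol at ωB97X-D/def2-TZVP and 0.5 kcal/mol at ωB97M-V/def2-TZVP.

There remains the energy balance of the two sides, for which the calculation finds a reaction energy of -39.3 kcal/mol in electronic energy between the separate, relaxed molecules of the two sides at ωB97M-V/def2-TZVP//B3LYP-D3(BJ)/ma-def2-SVP (with p functions on hydrogen) in a conductor-like polarizable continuum model of acetonitrile. On this quantity, the blind forecast of -22.0 kcal/mol for the reaction energy in electronic energy between the separate, relaxed molecules of the two sides at ωB97M-V/def2-TZVP//B3LYP-D3(BJ)/ma-def2-SVP (with p functions on hydrogen) in a conductor-like polarizable continuum model of acetonitrile lies 17.3 kcal/mol over the calculated value.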